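How high is the barrier of this step, and what does its transition state look like, if you begin from the drawing alone?

Let us begin with what the forecaster could see, and what it could not. It had the structures, the bonds that change, the level and the medium, and it had no number from the calculation. Here is the step as drawn: `CC(=O)c1ccc([C:5]([S:1][CH2:4][CH:7]=[CH2:3])=[CH2:9])cc1>>CC(=O)c1ccc([C:5](=[S:1])[CH2:9][CH2:3][CH:7]=[CH2:4])cc1`.

The step drawn here, read from left to right, is a Claisen-type [3,3]-sigmatropic rearrangement of an allyl vinyl or allyl aryl ether, sulfide or amine.

Now read the drawing with me. S1 links C5 to the allyl chain through C4, and C5 also carries a benzene ring with an acetyl group para to it. C5 holds the methylene end C9 by a double bond, and C7 and C3 make the double bond of the allyl chain. In the product, C9-C3 forms and S1-C4 breaks. C5-S1 rises to a double bond, and C9-C5 drops to a single bond. C4-C7 rises to a double bond, and C7-C3 drops to a single bond.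

What could someone do with only that in hand? The forecaster reasoned that a large sulfur atom with a long, weak bond to carbon would let the breaking bond stretch a long way. It expected S1-C4 to stand well beyond a normal single bond at the transition state, and it expected C9-C3 to be long as well. The forecaster thought the aryl ring would stabilize the radical-like, positive character arising on C5. It expected this to bring the barrier down somewhat. The forecaster reasoned that trading a carbon-carbon double bond and a sulfur-carbon single bond for a carbon-carbon single bond and a weak carbon-sulfur double bond would release only a mild amount of energy. The forecaster concluded that the transition state would be central.

Now we can turn to the calculation, and you need its terms of reference. Unless something else is named, an energy here is an electronic energy at ωB97M-V/def2-TZVP on geometries from B3LYP-D3(BJ)/def2-SVP in the gas phase, and a barrier is counted from the reactant at its lowest located minimum.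

For this step the calculation gives a barrier in electronic energy above the reactant at its lowest located minimum at ωB97M-V/def2-TZVP//B3LYP-D3(BJ)/def2-SVP in the gas phase that comes to 25.6 kcal/mol. The blind forecast of 26.0 kcal/mol for the barrier in electronic energy above the reactant at its lowest located minimum at ωB97M-V/def2-TZVP//B3LYP-D3(BJ)/def2-SVP in the gas phase was 0.4 kcal/mol too high, which counts as a hit. Beside that climb stands a reaction energy in electronic energy between the separate, relaxed molecules of the two sides at ωB97M-V/def2-TZVP//B3LYP-D3(BJ)/def2-SVP in the gas phase that comes to -2.2 kcal/mol.

Next, the geometry. At the saddle point the six atoms S1, C5, C9, C3, C7 and C4 lie roughly as in the chair form of cyclohexane. The forming bond comes out with a C9-C3 distance of 1.55 Å at the product end of the path, against a C9-C3 distance of 2.09 Å at the transition state. The forecast of 2.30 Å for C9-C3 was 0.21 Å too long. The breaking bond shows an S1-C4 distance of 1.85 Å at the reactant end of the path, against an S1-C4 distance of 2.27 Å at the transition state. The forecast of 2.40 Å for S1-C4 was 0.13 Å too long, which counts as a hit.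

Let us look at the electrons as well. The charges are IAO charges and the bond orders are of Wiberg's kind, in the IAO basis, at B3LYP-D3(BJ)/def2-SVP. Sulfur has a charge of 0.12 e on S1 at the reactant end of the path, then a charge of -0.02 e on S1 at the transition state. The pair drawn as forming and breaking carries a C9-C3 bond order of 0.46 and an S1-C4 bond order of 0.51. Next come a C5-S1 bond order of 1.32 and a C4-C7 bond order of 1.41. Beside these stand a C9-C5 bond order of 1.42 and a C7-C3 bond order of 1.44.

Finally, you asked about the look of the transition state. Along the path the bonds change in one stage. C9-C3 has covered 47% of the way to its product bond order at the transition state, and S1-C4 has covered 47% of the way to its product bond order. The two forming and breaking bonds have made 47% of their change in bond order on average. The blind forecast that the transition state would be central holds: this is a central transition state.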